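I start with what is drawn. The azide `[N-:8]=[N+:9]=[N:1]c1ccc(F)cc1` hangs on a benzene ring by N1, and that ring carries a fluorine opposite the azide. N9 is the middle nitrogen with the formal positive charge, N8 the end nitrogen with the negative one. The alkyne `C[C:3]#[C:5]Br` has a methyl group on C3 and a bromine on C5. In the product `C[c:3]1[c:5](Br)[n:8][n:9][n:1]1-c1ccc(F)cc1` the ring has five members. N1-C3 forms and N8-C5 forms, so the aryl group ends up next to the methyl carbon, and the bromine carbon sits next to N8. The triple bond C3-C5 is drawn as a ring double bond in the product.

That is one saddle point. How high is it? And which number do I mean when I say that? I need a convention before I quote anything: barriers are counted from the separated molecules; unless something else is named they are given in electronic energy, in the gas phase, at ωB97M-V/def2-TZVP//B3LYP-D3(BJ)/def2-SVP.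

I take the bare number as my anchor, and the calculation gives a barrier in electronic energy above the separated molecules at ωB97M-V/def2-TZVP//B3LYP-D3(BJ)/def2-SVP in the gas phase that comes to 21.3 kcal/mol.

Now I walk through the kinds of energy, one at a time. Zero-point energy comes next: going from electronic energy to electronic energy with zero-point energy at B3LYP-D3(BJ)/def2-SVP in the gas phase moves the barrier, counted from the separated molecules, by 0.6 kcal/mol, which counts as about the same. Then the thermal part: going from electronic energy to enthalpy at B3LYP-D3(BJ)/def2-SVP in the gas phase moves the barrier, counted from the separated molecules, by 0.3 kcal/mol, which counts as about the same.

The next stop is the quantity that enters a rate expression. The free energy of activation is the free energy of the transition state minus that of the chosen starting point. Here going from electronic energy to free energy (harmonic, 1 atm) at B3LYP-D3(BJ)/def2-SVP in the gas phase raises the barrier, counted from the separated molecules, by 12.0 kcal/mol. With the soft vibrations handled the other way, going from electronic energy to free energy (low modes after Grimme, 1 atm) at B3LYP-D3(BJ)/def2-SVP in the gas phase raises the barrier, counted from the separated molecules, by 13.0 kcal/mol. What does the standard state change? At the other standard state the same saddle point shows a barrier in free energy (harmonic, 1 M) above the separated molecules at ωB97M-V/def2-TZVP//B3LYP-D3(BJ)/def2-SVP in the gas phase that comes to 31.4 kcal/mol.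

One thing is still open: the zero. The two molecules can meet ahead of the saddle point and rest in a minimum of their own. How high is the climb from there? Starting at that minimum, I get a barrier in electronic energy above the complex of the two partners at ωB97M-V/def2-TZVP//B3LYP-D3(BJ)/def2-SVP in the gas phase that comes to 26.3 kcal/mol.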